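A: The forecaster had the structures, the list of bonds that change, the level, the medium and the question. It had no number from the calculation: no length, no bond order, no energy.

B: Then start from the step as it saw it.

A: The step as drawn is `C1CC([C@@H:2]2[C@H:11]3[CH:4]=[CH:6][C@H:1]([CH:7]=[CH:9]3)[CH2:10]2)C1>>[cH:6]1[cH:4][cH:11][cH:9][cH:7][cH:1]1.C1CC([CH:2]=[CH2:10])C1`. As drawn, from left to right, this step is a retro-Diels-Alder loss of an alkene from a bicyclooctadiene to an arene.

B: What can be read off the drawing alone?

A: C11 and C1 are the bridgeheads of the reactant. Three bridges join them: one through C4 and C6, one through C9 and C7, and one through C2 and C10. Both C4-C6 and C7-C9 are drawn as double bonds. C2 bears the cyclobutyl group and C10 is a plain methylene.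

B: And which bonds have to go?

A: C11-C2 and C1-C10 break, and C10-C2 rises to a double bond. The carbons C1, C4, C6, C7, C9 and C11 remain in the arene `c1ccccc1`. C2 and C10 leave with the cyclobutyl group in the alkene `C=CC1CCC1`.

B: How did the forecaster tell the two breaking bonds apart?

A: The forecaster reasoned from the substituent on C2. It thought that the cyclobutyl group would stabilize partial radical or cationic character at C2 as C11-C2 lengthened. It thought that C1-C10 would get no such help from a bare methylene at C10. The forecaster concluded that C11-C2 would be the more advanced bond and the longer of the two at the transition state.

B: What did it expect for the height of the barrier?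

A: The forecaster reasoned that the price would be two carbon-carbon single bonds breaking. It expected the gain of the arene ring and the opening of the bicyclic frame to lower that price. It expected the alkyl group on C2 to trim the barrier slightly further.

B: And the look of the transition state?

A: The forecaster judged that the transition state should be central, since substantial bond breaking would have occurred by then.

B: Now the calculation. Take the bond at the substituted end of the bridge.

A: The path starts from C11-C2 at 1.58 Å at the reactant end of the path and reaches C11-C2 at 2.15 Å at the transition state. The forecast of 2.35 Å for C11-C2 came out 0.20 Å too long.

B: And the bond at the methylene end?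

A: Here the computed path runs from C1-C10 at 1.57 Å at the reactant end of the path to C1-C10 at 2.05 Å at the transition state. The forecast of 2.15 Å for C1-C10 came out 0.10 Å too long, which counts as a hit. Side by side, C1-C10 at the transition state, 2.05 Å, is shorter than C11-C2, 2.15 Å.

B: Lengths are one measure. What do the bond orders say about the ring and the bridge?

A: By bond order is meant the Wiberg bond order in the IAO basis, by charge the IAO charge, at B3LYP-D3(BJ)/def2-SVP. The two breaking bonds stand at C11-C2 with a bond order of 0.45 at the transition state and C1-C10 with a bond order of 0.51. Around C11 the ring has C11-C4 with a bond order of 1.21 and C11-C9 with a bond order of 1.21. Around C1 it has C6-C1 with a bond order of 1.18 and C1-C7 with a bond order of 1.19. The two remaining ring bonds show C4-C6 with a bond order of 1.68 and C7-C9 with a bond order of 1.67. The bridge itself has C10-C2 with a bond order of 1.38.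

B: How far along the way does that put the step?

A: C11-C2 has covered 52% of the way to its product bond order, and C1-C10 has covered 47% of the way to its product bond order. The two breaking bonds have made 49% of their change in bond order on average, with a synchronicity of 0.95 at the transition state. The blind forecast that the transition state would be central holds: the transition state is central.

B: How many stages does the path have?

A: Along the path the bonds change in one stage.

B: That leaves the energy. Where do the two sides of the step lie, and how high is the climb?

A: Unless something else is named, an energy here is an electronic energy at PBE0-D3(BJ)/def2-SVP on geometries from B3LYP-D3(BJ)/def2-SVP in the gas phase, and a barrier is counted from the reactant at its lowest located minimum. The step comes with a reaction energy in electronic energy between the separate, relaxed molecules of the two sides at PBE0-D3(BJ)/def2-SVP//B3LYP-D3(BJ)/def2-SVP in the gas phase that comes to 4.5 kcal/mol.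

B: Does a continuum medium shift the climb?

A: Going from the gas phase to the SMD (solvation model based on density) continuum model of acetonitrile at B3LYP-D3(BJ)/def2-SVP, in electronic energy, moves the barrier, counted from the reactant at its lowest located minimum, by 0.2 kcal/mol, which counts as about the same. For the other medium, going from the gas phase to the SMD (solvation model based on density) continuum model of toluene at B3LYP-D3(BJ)/def2-SVP, in electronic energy, moves the barrier, counted from the reactant at its lowest located minimum, by 0.2 kcal/mol, which counts as about the same.

B: And the choice of level?

A: Keeping the structures of the saddle point and of the minima on both sides as B3LYP-D3(BJ)/def2-SVP gave them, the barrier in electronic energy above the reactant at its lowest located minimum in the gas phase is 27.7 kcal/mol at B3LYP-D3(BJ)/def2-SVP, 31.8 kcal/mol at M06-2X/6-311+G(d,p), 34.9 kcal/mol at ωB97X-D/6-311+G(d,p), 34.6 kcal/mol at ωB97X-D/def2-TZVP and 33.9 kcal/mol at PBE0-D3(BJ)/def2-SVP. The blind forecast of 40.0 kcal/mol for the barrier in electronic energy above the reactant at its lowest located minimum at PBE0-D3(BJ)/def2-SVP//B3LYP-D3(BJ)/def2-SVP in the gas phase came out 6.1 kcal/mol too high.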